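What does this step do to the four-membered lactone, bond by bond, and what barrier does it carry?

Start with the drawing, `O=[C:5]1[C@@H]([CH3:4])C[O:1]1>>O=[C:5]1[C@H](C[OH:1])[CH2:4]1`: C5 is a carbonyl carbon, bonded to the ring oxygen O1 and to a ring carbon that bears the methyl group C4, and H4 is one of that methyl group's three hydrogens. In this step, as in every member of its class, a carbon-carbon bond forms, a hydrogen-oxygen bond forms, a carbon-hydrogen bond breaks and a carbon-oxygen bond breaks; the members are steps that start from one molecule, all from two public data sets and recomputed here. Membership goes by the changing bonds and by which of them share an atom, not by what else the molecule bears; the largest member has 10 non-hydrogen atoms.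

The lactone ring runs from C5 through the methyl-bearing carbon and a methylene carbon to O1, four atoms in all. The C4-H4 bond breaks, and the O1-H4 bond forms. The O1-C5 bond breaks, which opens the lactone ring, and the C4-C5 bond forms between the methyl carbon and the carbonyl carbon. At the saddle point, C4, H4, O1 and C5 form a ring of four atoms. The product is a cyclopropanone: its new three-membered ring holds C5, C4 and the carbon that bore the methyl group, C4 is now a ring methylene with two hydrogens, and O1 is the hydroxyl oxygen of a hydroxymethyl group on that same ring carbon, bearing the former H4.

In this class one molecule passes through the saddle point; its barriers here are measured from the minimum at the reactant end of the path, at B3LYP-D3(BJ)/def2-SVP, gas phase, on that level's own geometries and harmonic frequencies. The zero-point energy is the vibrational energy left at absolute zero; the saddle point's share less the starting point's is added to the electronic barrier. A correction of -5.0 kcal/mol leads from this step's barrier of 93.7 kcal/mol in electronic energy to 88.7 kcal/mol with zero-point energy. Over 34 counted steps of the class: a median correction of -5.5 kcal/mol, -6.7 kcal/mol to -3.9 kcal/mol for four in five; this step's correction lies inside that range. Taking 5.5 kcal/mol off the electronic barrier of each of these steps gave the one with zero-point energy to within 1.6 kcal/mol in at least four cases in five: the margin to keep. 93.7 kcal/mol less 5.5 kcal/mol leaves 88.2 kcal/mol; computed: 88.7 kcal/mol; the gap, 0.5 kcal/mol, lies inside the margin.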